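`[CH3:1][OH:7].COC/[N:3]=[CH:6]/c1ccccc1>>[CH2:1]=[O:7].COC[NH:3][CH2:6]c1ccccc1`

`[CH3:1][OH:7].c1ccc(/[CH:6]=[N:3]/c2ncco2)cc1>>[CH2:1]=[O:7].c1ccc([CH2:6][NH:3]c2ncco2)cc1`

One class holds both reactions shown: taken from left to right as drawn, either one is an uncatalysed transfer of two hydrogens from an alcohol to an imine.

In both reactions, methanol stands on the left-hand side beside an imine that has a phenyl group on C6, and formaldehyde stands on the right-hand side beside a secondary amine. The right-hand side has two bonds that the left-hand side lacks: H1-C6 forms at the carbon of the imine, and H7-N3 forms at its nitrogen. Two bonds of methanol are gone: H1-C1 breaks at the carbon, and O7-H7 breaks at the oxygen. C1-O7 rises to a double bond in formaldehyde, and C6-N3 drops to a single bond in the amine. The one group that is changed sits on N3, an atom whose bonds change, and it stands on that atom on both sides. In the methoxymethyl member, N3 carries a methylene carbon that is joined to an ether oxygen, and this oxygen bears a methyl group. In the oxazol-2-yl member, N3 carries a five-membered ring that holds one nitrogen and one oxygen, attached through the ring carbon lying between those two atoms. On the left-hand side of each reaction, the group stands on the doubly bound nitrogen of the imine; on the right-hand side, it stands on the amine nitrogen, which also bears H7.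

What is compared throughout is the electronic reaction energy at B3LYP-D3(BJ)/def2-SVP; two reaction energies within 1.0 kcal/mol of each other are too close to call; otherwise the more negative one is named as the lower; the structures of reactants and products were optimised once, in the gas phase, and both media use them; either member's reaction energy is a difference between the separate, relaxed molecules of the two sides: right-hand side less left-hand side. The methoxymethyl member's reaction energy in the gas phase amounts to 0.4 kcal/mol, the oxazol-2-yl member's to -0.5 kcal/mol, 0.9 kcal/mol from each other: no lower member is named. The reaction energies in a conductor-like polarizable continuum model of toluene are 1.0 kcal/mol (the methoxymethyl member) and -0.4 kcal/mol (the oxazol-2-yl member), so that the oxazol-2-yl member lies 1.4 kcal/mol lower. The difference, the oxazol-2-yl member's reaction energy less the methoxymethyl member's, is what a formal exchange would cost or give: the oxazol-2-yl member's reaction forwards together with the methoxymethyl member's backwards. As the medium changes, the methoxymethyl member's reaction energy shifts by +0.6 kcal/mol, the oxazol-2-yl member's by +0.1 kcal/mol; that takes the difference from -0.9 kcal/mol to -1.4 kcal/mol: a change of 0.5 kcal/mol. Within the class (133 counted pairs from 123 reactions), by size, reaction energies shift by 0.3 kcal/mol in the median and differences change by 0.3 kcal/mol; eight in ten differences change by no more than 0.5 kcal/mol; for the 91 pairs that can be ranked in the gas phase, the ranking in the conductor-like model of toluene is the same in 91, reversed in none and too close to call in none; this pair is one of the pairs counted for the class. If a pair is a new one of this class, estimate the difference in the conductor-like model of toluene by the one in the gas phase; eight times out of ten the two lie within 0.5 kcal/mol; of the 91 ranked pairs the ranking survives in 91; in this class one reaction energy alone shifts no more than a difference changes: 0.3 kcal/mol against 0.3 kcal/mol in the median; agreement between the two settings is counted; the accuracy of the continuum model is a separate matter. For this pair the rule is off by 0.5 kcal/mol, a miss within the 0.5 kcal/mol that covers eight pairs in ten; the call is too close in the gas phase; in the conductor-like model of toluene the lower reaction energy belongs to the oxazol-2-yl member.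

How often such an estimate holds was counted on some computed cases of the class; for further cases it may hold less often.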